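The starting material is a five-membered ring with one oxygen in it, two carbonyl groups side by side, one ring double bond and an isopropyl-substituted benzene ring hanging off the ring. With labels, the step reads `CC(C)c1ccc([C:1]2=[CH:7][C:6](=[O:10])[C:3](=[O:4])[O:8]2)cc1>>CC(C)c1ccc([C:1]([CH:7]=[C:6]=[O:10])=[O:8])cc1.[C-:3]#[O+:4]`. C1 carries the benzene ring and is bonded to O8 and, by the double bond, to C7, which bears one hydrogen. C6 carries the carbonyl oxygen O10, C3 carries the carbonyl oxygen O4, and C3 sits between C6 and O8. As drawn, from left to right, this step is a loss of carbon monoxide from a furan-2,3-dione to an alpha-oxoketene. Two bonds must break, O8-C3 and C3-C6, so C3 leaves with O4 as carbon monoxide, `[C-]#[O+]`. The remaining chain is `CC(C)c1ccc([C:1](=[O:8])[CH:7]=[C:6]=[O:10])cc1`. In it, O8-C1 rises to a double bond, C1-C7 drops to a single bond and C6-C7 rises to a double bond, while in the carbon monoxide C3-O4 rises to a triple bond.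

How high is the climb to the saddle point between these two ends? And what becomes of that figure when the energy is counted another way, or when another method is used on the same structures?

To put a figure on it, unless something else is named, an energy here is an electronic energy at ωB97M-V/def2-TZVP on geometries from B3LYP-D3(BJ)/def2-SVP in the gas phase, and a barrier is counted from the reactant at its lowest located minimum. For this saddle point the calculation finds a barrier of 28.5 kcal/mol in electronic energy above the reactant at its lowest located minimum at ωB97M-V/def2-TZVP//B3LYP-D3(BJ)/def2-SVP in the gas phase.

Now I go through the kinds of energy, one at a time. Zero-point energy comes in next and gives a barrier of 25.7 kcal/mol in electronic energy with zero-point energy above the reactant at its lowest located minimum at ωB97M-V/def2-TZVP//B3LYP-D3(BJ)/def2-SVP in the gas phase. As a shift, going from electronic energy to electronic energy with zero-point energy at B3LYP-D3(BJ)/def2-SVP in the gas phase lowers the barrier, counted from the reactant at its lowest located minimum, by 2.8 kcal/mol. Enthalpy is the next rung, with a barrier of 26.4 kcal/mol in enthalpy above the reactant at its lowest located minimum at ωB97M-V/def2-TZVP//B3LYP-D3(BJ)/def2-SVP in the gas phase. Put as a shift, going from electronic energy to enthalpy at B3LYP-D3(BJ)/def2-SVP in the gas phase lowers the barrier, counted from the reactant at its lowest located minimum, by 2.1 kcal/mol.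

The free energy of activation is the difference in Gibbs energy between the saddle point and the starting minimum, the quantity a rate equation takes. For this step the calculation arrives at a barrier of 24.0 kcal/mol in free energy (harmonic, 1 atm) above the reactant at its lowest located minimum at ωB97M-V/def2-TZVP//B3LYP-D3(BJ)/def2-SVP in the gas phase. Seen as a shift, going from electronic energy to free energy (harmonic, 1 atm) at B3LYP-D3(BJ)/def2-SVP in the gas phase lowers the barrier, counted from the reactant at its lowest located minimum, by 4.5 kcal/mol. The low modes get their own treatment in the next figure, a barrier of 24.6 kcal/mol in free energy (low modes after Grimme, 1 atm) above the reactant at its lowest located minimum at ωB97M-V/def2-TZVP//B3LYP-D3(BJ)/def2-SVP in the gas phase. Here too there is a shift: going from electronic energy to free energy (low modes after Grimme, 1 atm) at B3LYP-D3(BJ)/def2-SVP in the gas phase lowers the barrier, counted from the reactant at its lowest located minimum, by 3.9 kcal/mol. The standard state is the last switch, and the harmonic figure becomes a barrier of 24.0 kcal/mol in free energy (harmonic, 1 M) above the reactant at its lowest located minimum at ωB97M-V/def2-TZVP//B3LYP-D3(BJ)/def2-SVP in the gas phase. The figure with treated low modes becomes a barrier of 24.6 kcal/mol in free energy (low modes after Grimme, 1 M) above the reactant at its lowest located minimum at ωB97M-V/def2-TZVP//B3LYP-D3(BJ)/def2-SVP in the gas phase.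

Now the structures stay put and the method is swapped. With the saddle point and the minima on both sides kept as optimised at B3LYP-D3(BJ)/def2-SVP, the barrier in electronic energy above the reactant at its lowest located minimum in the gas phase comes to 28.8 kcal/mol at B3LYP-D3(BJ)/def2-SVP, 27.9 kcal/mol at B3LYP-D3(BJ)/6-31G(d), 33.0 kcal/mol at PBE0-D3(BJ)/def2-TZVP, 33.4 kcal/mol at ωB97X-D/def2-SVP and 28.5 kcal/mol at ωB97M-V/def2-TZVP. Taken one swap at a time, going from B3LYP-D3(BJ)/def2-SVP to B3LYP-D3(BJ)/6-31G(d)//B3LYP-D3(BJ)/def2-SVP, in electronic energy in the gas phase, moves the barrier, counted from the reactant at its lowest located minimum, by 0.9 kcal/mol, which counts as about the same. Next, going from B3LYP-D3(BJ)/def2-SVP to PBE0-D3(BJ)/def2-TZVP//B3LYP-D3(BJ)/def2-SVP, in electronic energy in the gas phase, raises the barrier, counted from the reactant at its lowest located minimum, by 4.2 kcal/mol. Likewise, going from B3LYP-D3(BJ)/def2-SVP to ωB97X-D/def2-SVP//B3LYP-D3(BJ)/def2-SVP, in electronic energy in the gas phase, raises the barrier, counted from the reactant at its lowest located minimum, by 4.6 kcal/mol.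

That leaves where the step leads, to the alpha-oxoketene and carbon monoxide. The step has a 12.8 kcal/mol reaction energy in electronic energy between the minima at the two ends of the path at ωB97M-V/def2-TZVP//B3LYP-D3(BJ)/def2-SVP in the gas phase. The same path has a 19.7 kcal/mol reaction energy in electronic energy between the minima at the two ends of the path at B3LYP-D3(BJ)/def2-SVP in the gas phase.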